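Notes to self. The bonds at stake in `c1c(c2nc(C(F)(F)F)[nH]c2[c:1]([O-:3])c1C(C)(C)C)C.[CH3:7][Cl:4]>>[CH3:7][O:3][c:1]1c2c(c(C)cc1C(C)(C)C)nc(C(F)(F)F)[nH]2.[Cl-:4]`: O3-C7 is the new bond, and C7-Cl4 is lost. As drawn, the step is an SN2 attack on an alkyl halide by an aryloxide. In the reactants O3 bears the formal negative charge and is bonded to C1, a ring carbon, while C7 is the methyl carbon of the chloromethane, bonded to Cl4. In the products O3 is bonded to both C1 and C7 and carries no formal charge, and the negative charge sits on the lone chloride, Cl4.

One saddle point, but how many barriers can be quoted for it? How high is it in each kind of energy? And from where does the count begin?

Conventions for these notes: energies are gas-phase electronic energy, counted from the isolated molecules, unless noted. The source of both energies and geometries is a neural network potential, OrbMol v2.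

The bare number comes now: the saddle point carries a 9.2 kcal/mol barrier above the separated molecules, in electronic energy. The path was followed from a single starting conformer.

The next kind of energy on my list is free energy. The treatment of low modes after Grimme places each vibration's entropy between that of a harmonic oscillator and that of a free rotor, the softer vibrations closer to the rotor, and leaves zero-point energy and enthalpy harmonic. The same saddle point then carries a 21.0 kcal/mol barrier above the separated molecules, in free energy (low modes treated after Grimme, at 298 K and 1 atm). Free energy in place of electronic energy lifts the barrier from the isolated molecules by 11.8 kcal/mol.

Now the zero. Two partners offer two options: the molecules apart, or the pair bound to each other in the minimum they form. Switching the zero and returning to electronic energy, the saddle point carries an 18.2 kcal/mol barrier above the complex of the two partners, in electronic energy. From the complex of both partners the electronic barrier is 9.0 kcal/mol higher than from the isolated molecules. For free energy, the matching figure is a 19.7 kcal/mol barrier above the two partners' complex, in free energy. The potential aims to copy ωB97M-V in def2-TZVPD.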